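Question: for the addition of `C=[N+](C)[N-]C(C)=O` to `C=C(C)C(C)=O`, state what the barrier of the step is and how that number depends on the way it is quoted.

Answer. Begin with the structures as drawn, in the labelled form `CC(=O)[N-:5][N+:2](C)=[CH2:6].CC(=O)[C:8](C)=[CH2:7]>>CC(=O)[N:5]1[N:2](C)[CH2:6][C@@:8](C)(C(C)=O)[CH2:7]1`. In one reactant, N5 carries a formal negative charge and an acetyl group. Its neighbour N2 carries a formal positive charge and a methyl group, and it is drawn with a double bond to the methylene carbon C6. In the other reactant, C7 is a methylene end, and C8 bears a methyl group and an acetyl group. The product `CC(=O)[N:5]1[CH2:7][C@:8](C)(C(C)=O)[CH2:6][N:2]1C` contains a five-membered ring. To reach it, C6-C8 forms and N5-C7 forms, both in the same step. C6-N2 drops to a single bond, and C8-C7 drops to a single bond. The transition state located for this step has the exo shape, with the carbonyl group on C8 s-trans to the reacting C8-C7 double bond.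

Two questions are open. How high is the saddle point above the two reactants? How does that height depend on the level of theory and on the medium?

An energy needs a convention, stated once: the level is ωB97M-V/def2-TZVP//B3LYP-D3(BJ)/def2-SVP in the gas phase and the energies are given in electronic energy, unless something else is named; a barrier is counted from the separated molecules. Under it, the step has a barrier in electronic energy above the separated molecules at ωB97M-V/def2-TZVP//B3LYP-D3(BJ)/def2-SVP in the gas phase that comes to 9.6 kcal/mol.

What do the other levels give for the same geometries? Side by side, with the saddle point and the minima on both sides kept as optimised at B3LYP-D3(BJ)/def2-SVP, the barrier in electronic energy above the separated molecules in the gas phase comes to 4.0 kcal/mol at B3LYP-D3(BJ)/def2-SVP, 8.1 kcal/mol at B3LYP-D3(BJ)/def2-TZVP, 2.8 kcal/mol at PBE0-D3(BJ)/def2-SVP, 10.2 kcal/mol at ωB97X-D/def2-TZVP and 9.6 kcal/mol at ωB97M-V/def2-TZVP.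

Each value can also be quoted as a shift against the level at which the geometries were optimised. With the basis set changed, set against B3LYP-D3(BJ)/def2-SVP, B3LYP-D3(BJ)/def2-TZVP//B3LYP-D3(BJ)/def2-SVP raises the barrier, counted from the separated molecules, by 4.1 kcal/mol, both in electronic energy in the gas phase. With the functional changed, set against B3LYP-D3(BJ)/def2-SVP, PBE0-D3(BJ)/def2-SVP//B3LYP-D3(BJ)/def2-SVP lowers the barrier, counted from the separated molecules, by 1.2 kcal/mol, both in electronic energy in the gas phase. With both changed, set against B3LYP-D3(BJ)/def2-SVP, ωB97X-D/def2-TZVP//B3LYP-D3(BJ)/def2-SVP raises the barrier, counted from the separated molecules, by 6.2 kcal/mol, both in electronic energy in the gas phase.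

The medium remains. For the first continuum model, going from the gas phase to a conductor-like polarizable continuum model of toluene at B3LYP-D3(BJ)/def2-SVP, in electronic energy, moves the barrier, counted from the separated molecules, by 0.6 kcal/mol, which counts as about the same. For the second, going from the gas phase to a conductor-like polarizable continuum model of acetonitrile at B3LYP-D3(BJ)/def2-SVP, in electronic energy, raises the barrier, counted from the separated molecules, by 1.1 kcal/mol.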